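`CC[C:3](=[O:5])/[C:4](F)=[C:9](/C)[O:6][Si:7](C)(C)C`

Student: How high is the barrier for moving this silyl group from one oxygen to the other, and how much does the number depend on the level of theory?

Tutor: Let us begin with the bonds that have to be made and broken. O5-Si7 forms and O6-Si7 breaks: the silicon with its three methyl groups leaves one oxygen and lands on the other. Now look at the reactant, `CC[C:3](=[O:5])/[C:4](F)=[C:9](/C)[O:6][Si:7](C)(C)C`. O5 is the carbonyl oxygen on C3, which also carries the ethyl group. C4 bears the fluorine and is double-bonded to C9, and C9 carries a methyl group and O6. The chain O5, C3, C4, C9, O6 therefore links the two oxygens, and the bonds along it have to change as well. C3-C4 rises to a double bond and C9-O6 rises to a double bond. O5-C3 drops to a single bond and C4-C9 drops to a single bond. The result is the product, `CC/[C:3]([O:5][Si:7](C)(C)C)=[C:4](\F)[C:9](C)=[O:6]`, with the silyl group on O5 and the carbonyl now at C9.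

The saddle point between them and the minima on both sides were optimised at B3LYP-D3(BJ)/def2-SVP in the gas phase. Two questions are open. How high is the barrier at that level? And what number does each other level give for the same step? The level is B3LYP-D3(BJ)/def2-SVP in the gas phase and the energies are given in electronic energy, unless something else is named; a barrier is counted from the reactant at its lowest located minimum.

The silyl transfer from O6 to O5 has a barrier of 12.5 kcal/mol in electronic energy above the reactant at its lowest located minimum at B3LYP-D3(BJ)/def2-SVP in the gas phase. The step as a whole carries a 0.3 kcal/mol reaction energy in electronic energy between the separate, relaxed molecules of the two sides at B3LYP-D3(BJ)/def2-SVP in the gas phase.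

Each further level is a single-point calculation on those optimised structures. Take them one at a time. The transfer has a barrier of 12.8 kcal/mol in electronic energy above the reactant at its lowest located minimum at B3LYP/6-31G(d)//B3LYP-D3(BJ)/def2-SVP in the gas phase. Alongside it stands a 1.0 kcal/mol reaction energy in electronic energy between the separate, relaxed molecules of the two sides at B3LYP/6-31G(d)//B3LYP-D3(BJ)/def2-SVP in the gas phase. Going from B3LYP-D3(BJ)/def2-SVP to B3LYP/6-31G(d)//B3LYP-D3(BJ)/def2-SVP, in electronic energy in the gas phase, moves the barrier, counted from the reactant at its lowest located minimum, by 0.3 kcal/mol, which counts as about the same.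

Now the second of the further levels. Here the transfer has a barrier of 13.9 kcal/mol in electronic energy above the reactant at its lowest located minimum at B3LYP-D3(BJ)/def2-TZVP//B3LYP-D3(BJ)/def2-SVP in the gas phase. The whole step comes out with a 0.0 kcal/mol reaction energy in electronic energy between the separate, relaxed molecules of the two sides at B3LYP-D3(BJ)/def2-TZVP//B3LYP-D3(BJ)/def2-SVP in the gas phase. Going from B3LYP-D3(BJ)/def2-SVP to B3LYP-D3(BJ)/def2-TZVP//B3LYP-D3(BJ)/def2-SVP, in electronic energy in the gas phase, raises the barrier, counted from the reactant at its lowest located minimum, by 1.4 kcal/mol.

One further level remains. The silyl group crosses from O6 to O5 with a barrier of 12.0 kcal/mol in electronic energy above the reactant at its lowest located minimum at PBE0-D3(BJ)/def2-TZVP//B3LYP-D3(BJ)/def2-SVP in the gas phase. For the two sides of the step there is a 0.2 kcal/mol reaction energy in electronic energy between the separate, relaxed molecules of the two sides at PBE0-D3(BJ)/def2-TZVP//B3LYP-D3(BJ)/def2-SVP in the gas phase. Going from B3LYP-D3(BJ)/def2-SVP to PBE0-D3(BJ)/def2-TZVP//B3LYP-D3(BJ)/def2-SVP, in electronic energy in the gas phase, moves the barrier, counted from the reactant at its lowest located minimum, by 0.4 kcal/mol, which counts as about the same.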